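Two bonds have to be made in `CCOC(=O)[C:1]#[N+:3][S-:9].C[C:8]1=[CH:4]C1>>CCOC(=O)[C:1]1=[N:3][S:9][C@:8]2(C)C[C@H:4]12`: C1-C4 and S9-C8. No bond is drawn as broken outright. C1-N3 is drawn as a triple bond on the left and as a double bond on the right, and C4-C8 drops to a single bond. C1 carries the ester group, and C8 carries the methyl group. The product holds a five-membered ring fused to a three-membered ring.

The step drawn here, read from left to right, is a 1,3-dipolar cycloaddition of a nitrile sulfide to an alkene.

How high, then, is the barrier of this step? One saddle point can stand behind several quoted numbers. Which kind of energy is meant, and from which zero is it counted?

Unless something else is named, an energy here is an electronic energy at ωB97M-V/def2-TZVP on geometries from B3LYP-D3(BJ)/def2-SVP in the gas phase, and a barrier is counted from the separated molecules. The calculation assigns this step a barrier in electronic energy above the separated molecules at ωB97M-V/def2-TZVP//B3LYP-D3(BJ)/def2-SVP in the gas phase that comes to 4.2 kcal/mol.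

The zero-point term comes next, and with it the step has a barrier in electronic energy with zero-point energy above the separated molecules at ωB97M-V/def2-TZVP//B3LYP-D3(BJ)/def2-SVP in the gas phase that comes to 5.0 kcal/mol. Going from electronic energy to electronic energy with zero-point energy at B3LYP-D3(BJ)/def2-SVP in the gas phase moves the barrier, counted from the separated molecules, by 0.8 kcal/mol, which counts as about the same. Enthalpy is the following kind, and here the step shows a barrier in enthalpy above the separated molecules at ωB97M-V/def2-TZVP//B3LYP-D3(BJ)/def2-SVP in the gas phase that comes to 4.7 kcal/mol. Going from electronic energy to enthalpy at B3LYP-D3(BJ)/def2-SVP in the gas phase moves the barrier, counted from the separated molecules, by 0.5 kcal/mol, which counts as about the same.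

Free energy in its harmonic form brings a barrier in free energy (harmonic, 1 atm) above the separated molecules at ωB97M-V/def2-TZVP//B3LYP-D3(BJ)/def2-SVP in the gas phase that comes to 17.0 kcal/mol. Going from electronic energy to free energy (harmonic, 1 atm) at B3LYP-D3(BJ)/def2-SVP in the gas phase raises the barrier, counted from the separated molecules, by 12.8 kcal/mol. With the low modes treated after Grimme, the step has a barrier in free energy (low modes after Grimme, 1 atm) above the separated molecules at ωB97M-V/def2-TZVP//B3LYP-D3(BJ)/def2-SVP in the gas phase that comes to 17.8 kcal/mol. Going from electronic energy to free energy (low modes after Grimme, 1 atm) at B3LYP-D3(BJ)/def2-SVP in the gas phase raises the barrier, counted from the separated molecules, by 13.6 kcal/mol.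

The standard state of a free energy for a dissolved species is the reference concentration at which that species is taken, conventionally unit molarity and not the pressure of a gas. On that reference the harmonic treatment yields a barrier in free energy (harmonic, 1 M) above the separated molecules at ωB97M-V/def2-TZVP//B3LYP-D3(BJ)/def2-SVP in the gas phase that comes to 15.1 kcal/mol. The treatment of low modes after Grimme yields a barrier in free energy (low modes after Grimme, 1 M) above the separated molecules at ωB97M-V/def2-TZVP//B3LYP-D3(BJ)/def2-SVP in the gas phase that comes to 15.9 kcal/mol.

From where is the climb counted? Up to here, every barrier has started at the separated molecules. The two molecules also form a complex at the reactant end of the path, and that minimum is a starting point of its own. Counted from it, the step has a barrier in electronic energy above the complex of the two partners at ωB97M-V/def2-TZVP//B3LYP-D3(BJ)/def2-SVP in the gas phase that comes to 9.4 kcal/mol. The free energy with low modes after Grimme, on the same zero, comes out as a barrier in free energy (low modes after Grimme, 1 atm) above the complex of the two partners at ωB97M-V/def2-TZVP//B3LYP-D3(BJ)/def2-SVP in the gas phase that comes to 10.6 kcal/mol.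

The distance between the two zeros is itself a result of the calculation. Counted from the complex of the two partners the barrier in electronic energy at B3LYP-D3(BJ)/def2-SVP in the gas phase is 6.8 kcal/mol higher than counted from the separated molecules. Keep basis-set superposition in mind: with a double-zeta basis, partners that sit close use each other's basis functions, so the complex and the saddle point both come out a few kcal/mol too low relative to the separated molecules.

Where does the step lead? The path shows a -66.1 kcal/mol reaction energy in electronic energy between the minima at the two ends of the path at B3LYP-D3(BJ)/def2-SVP in the gas phase. The step ends with a -77.1 kcal/mol reaction energy in electronic energy between the minima at the two ends of the path at ωB97M-V/def2-TZVP//B3LYP-D3(BJ)/def2-SVP in the gas phase.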